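`[NH:2]=[CH2:8].C/C(N)=[N:9]\[C:5]#N`

How does the step between an imine and a cyano amidine run, and how high is its barrier?

The bonds change in a ring of four atoms at the saddle point, N2, C8, N9 and C5, in this reaction: `[NH:2]=[CH2:8].C/C(N)=[N:9]\[C:5]#N>>C/C(N)=[N:9]/[CH2:8][NH:2][C:5]#N`. In this step two carbon-nitrogen bonds form, a carbon-nitrogen bond breaks and a carbon-nitrogen double bond becomes a single bond; the steps of its class, steps that start from two molecules, taken from a public data set and computed anew, all share this pattern of bonds between the same elements. The class takes in which changing bonds share an atom and leaves out all else in a structure; in size the members go up to 10 non-hydrogen atoms.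

Take the two molecules one at a time. One is methanimine: its carbon C8 is a methylene end, doubly bonded to N2, and N2 carries one hydrogen. The other is an amidine. Its central carbon bears a methyl group and an amino group and is doubly bonded to N9, a nitrogen with no hydrogen on it. N9 holds the cyano group through C5, the cyano carbon, which has a triple bond to its terminal nitrogen.

Now the changes, bond by bond. C8-N9 forms, joining the methylene carbon of the imine to the amidine nitrogen. N2-C5 forms, joining the imine nitrogen to the cyano carbon. N9-C5 breaks, and this is the one bond lost. C8-N2 drops to a single bond. What is new in the product is a methylene link between N9 and N2, with the cyano group standing on N2 beside its hydrogen.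

The two barriers told here count from the separated molecules; in this class two molecules meet at the saddle point; all at B3LYP-D3(BJ)/def2-SVP, geometries and harmonic frequencies too, as ideal gases at 298.15 K and 1 atm each. To the electronic barrier are added the changes in zero-point energy and thermal enthalpy and the entropy term, which is minus the temperature times the change in entropy. +13.2 kcal/mol: that is the correction of this step, whose barrier is 45.2 kcal/mol in electronic energy and 58.4 kcal/mol in free energy. The entropy term alone comes to +12.9 kcal/mol: at the saddle point two molecules move as one unit, and free motion has turned into vibration. 102 steps of the class are counted: their median correction is +13.9 kcal/mol, and four of five run from +12.0 kcal/mol to +15.1 kcal/mol; this step's correction lies inside that range. The rule to carry over: electronic barrier plus 13.9 kcal/mol gives the barrier in free energy, within 1.9 kcal/mol for at least four in five counted steps. Here: 59.1 kcal/mol by the sum, 58.4 kcal/mol by the calculation: 0.7 kcal/mol apart, inside the margin.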